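`[Pd+:6]([c:1]1nc2-c(c(ncn2C2CCCC2)N)c1C(N)=O)(<-[OH:5][B-:4](O)([c:3]1ccc(F)cc1)O)<-[P:2](c1ccccc1)(c1ccccc1)c1ccccc1`

Start with the aryl groups: the fused heteroaryl ring sits on Pd6 through C1, and the fluorophenyl ring sits on B4 through C3. Here is the step: `[Pd+:6]([c:1]1nc2-c(c(ncn2C2CCCC2)N)c1C(N)=O)(<-[OH:5][B-:4](O)([c:3]1ccc(F)cc1)O)<-[P:2](c1ccccc1)(c1ccccc1)c1ccccc1>>[Pd:6]([c:1]1c(c2-c(n(cnc2N)C2CCCC2)n1)C(=O)N)([c:3]1ccc(cc1)F)(<-[OH:5][B:4](O)O)<-[P:2](c1ccccc1)(c1ccccc1)c1ccccc1` What happens here is an aryl transfer from boron to palladium (a transmetalation). What else sits on the metal? Pd6 carries triphenylphosphine through P2, and O5, an oxygen on B4, gives both its electrons to Pd6. Besides O5 and C3, B4 holds further hydroxy groups. Every figure to come has a single origin. A neural network potential named OrbMol v2 produced both geometries and energies. Where does the migrating carbon stand? At the start C3 is bound to B4 and already reaches the fourth site on Pd6. This is a single step of the cycle, from a complex treated as formed.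

The forecaster began from a cationic square-planar centre and judged the start preorganised, with C3 already leaning on Pd6 and little reorganisation needed. The step was pictured as a slide of the electron pair of C3 from B4 to Pd6, with B4 flattening towards a neutral trigonal unit and the ring tilting while O5 held a strained but workable bridge. The para fluorine seemed to weaken the carbon slightly as a nucleophile, yet the cationic metal and the electron-poor heteroaryl group made Pd6 a strong acceptor, and a modest barrier followed. A downhill step looked likely, for the charge separation between Pd6 and B4 collapsed and a strong metal to aryl bond replaced a boron to aryl bond. Against that stood C3 ending opposite the phosphine and O5 ending as a weak neutral donor, which trimmed the gain to a moderate one. The saddle point was placed early to central, with the forming bond still stretched and the breaking bond only partly opened.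

What did the calculation find? C3 leaves B4 for Pd6. How far has the new bond come? Pd6-C3 is 2.30 Å at the outset, 2.14 Å at the top and 2.04 Å at the finish. For the forming bond at the transition state the guess came to 2.20 Å, 0.06 Å too long. And the old bond? C3-B4 goes from 1.66 Å at the outset to 2.05 Å at the top. The guess of 1.85 Å for the breaking bond at the saddle point lay 0.20 Å too short. What shape does the metal take? At the top C3 stands opposite P2, and O5 opposite C1, and at the top the angle P2-Pd6-C3 is 170°, at the finish 173°. The angle C3-Pd6-O5 is 70° at the outset, 81° at the top and 89° at the finish. What happens at boron? The total of the angles between the oxygens at B4 is 329° at the outset, 344° at the top and 360° at the finish. Does the oxygen bridge hold? Pd6-O5 goes from 2.15 Å at the outset to 2.18 Å at the top. The potential stands in for ωB97M-V in def2-TZVPD.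

Now the energies. The scale is gas-phase electronic energy, from the first minimum. The step needs a climb of 11.7 kcal/mol to the saddle point. The barrier comes from a single starting conformer. The guess of 10.0 kcal/mol for the barrier lay 1.7 kcal/mol too low. The second minimum faces a return barrier of 10.2 kcal/mol. And the overall balance? The second minimum sits 1.5 kcal/mol above the first. For end minus start the forecast came to -15.0 kcal/mol, 16.5 kcal/mol too low.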